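In `[CH:1]#[N+:6][O-:4].COc1ccc(C[C:5]#[CH:3])cc1>>COc1ccc(C[c:5]2[o:4][n:6][cH:1][cH:3]2)cc1` two bonds have to be made, C1-C3 from carbon to carbon and O4-C5 from oxygen to carbon.

The step drawn here, read from left to right, is a 1,3-dipolar cycloaddition of a nitrile oxide to an alkyne.

The nitrile oxide on the left is a chain of three heavy atoms: C1 carries one hydrogen and a triple bond to N6, and N6 is joined by a single bond to O4. N6 bears a formal positive charge and O4 a formal negative charge. The alkyne on the left is a terminal one, with one hydrogen on C3 and a triple bond from C3 to C5. C5 carries a methylene group, which links the alkyne to a benzene ring with a methoxy group in the para position.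

The product is a single molecule, an isoxazole, whose ring has five members. In that ring O4 stands between N6 and C5, and C1 stands between N6 and C3. The new bond O4-C5 joins the oxygen to the carbon that carries the methylene group, and the new bond C1-C3 joins the two carbons that carry hydrogen. C1-N6 and C3-C5, triple in the reactants, are ring bonds of the isoxazole. No bond is gone on the product side, and the drawn product has no formal charges.

By reaction energy is meant the difference between the separate, relaxed molecules of the two sides; one set of geometries, optimised at B3LYP-D3(BJ)/def2-SVP, serves both levels; the comparison is of electronic energies in the gas phase.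

This step's reaction energy reads -79.7 kcal/mol at B3LYP/def2-SVP and -84.3 kcal/mol at B3LYP-D3(BJ)/def2-SVP, a shift of -4.6 kcal/mol.

Over 231 counted steps of this class, shifts run from -8.5 kcal/mol to -5.4 kcal/mol in eight cases of ten, with a median of -7.0 kcal/mol; this step, one of those counted, lies over that span.

On a further step of the class, the estimate of the reaction energy at B3LYP-D3(BJ)/def2-SVP is the value at B3LYP/def2-SVP less 7.0 kcal/mol, allowing 1.6 kcal/mol, as far as that span reaches from the median; what the margin covers is the shift's spread among the counted steps, not the error of either level.

On this step: -79.7 kcal/mol less 7.0 kcal/mol gives -86.7 kcal/mol, where B3LYP-D3(BJ)/def2-SVP gives -84.3 kcal/mol, 2.4 kcal/mol away, outside the margin.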